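Which bonds have to be made and broken in `c1ccc(Cc2cc[c:5]([N:3]=[N+:6]=[N-:1])[n:8]c2)cc1>>c1ccc(Cc2cc[c:5]3[n:3][n:6][n:1][n:8]3c2)cc1`?

As drawn, from left to right, this step is an azide-tetrazole ring closure.

One bond has to be made, N8-N1, and none has to be broken. C5-N3, a single bond in the azide as drawn, gains double-bond character in the product.

What is the reactant? It is a pyridine ring with two substituents, and its ring nitrogen is N8. The azide group stands on C5, the ring carbon next to N8. Its three nitrogens are joined in a chain, with N3 bonded to C5, N6 in the middle and N1 at the free end. N6 carries a formal positive charge and N1 a formal negative charge. The second substituent is a benzyl group: a methylene carbon links a phenyl ring to the pyridine carbon para to C5.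

Which atoms meet? They are N1 and N8. In the reactant, N1 has N6 as its sole neighbour, while N8 has two neighbours, C5 and a ring carbon that bears hydrogen.

What does the product look like? It has a five-membered ring of C5, N3, N6, N1 and N8, with four nitrogens and one carbon: a tetrazole ring. This ring is fused to the six-membered ring, and the two rings share C5 and N8. N8 has three neighbours in the product: C5, N1 and the same ring carbon. The product is drawn with no formal charges.

The barriers told here are electronic energies, all at B3LYP-D3(BJ)/def2-SVP; every barrier is taken from the reactant at its lowest located minimum; a solvent model enters by single points alone, on the geometries optimised in the gas phase.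

This step has a barrier of 20.4 kcal/mol in the gas phase and one of 18.8 kcal/mol in a conductor-like polarizable continuum model of acetonitrile, a shift of -1.6 kcal/mol with the change of medium.

In the class as counted, 414 steps, the median of the shifts is -1.2 kcal/mol, and -1.8 kcal/mol to -0.5 kcal/mol is the span of eight in ten; this step, itself counted, lies within that span.

Turning to a further step of this class, the estimate of the barrier in the conductor-like model of acetonitrile is the value in the gas phase less 1.2 kcal/mol; the margin that goes with the estimate is 0.7 kcal/mol, the farthest that the span runs from its median; such a margin leaves the continuum model's own error aside; with 0.7 kcal/mol of margin on 1.2 kcal/mol, eight cases of ten share the sign of the shift, while its size runs from -1.8 kcal/mol to -0.5 kcal/mol.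

For the step at hand, 20.4 kcal/mol less 1.2 kcal/mol gives 19.2 kcal/mol, and the calculation in the conductor-like model of acetonitrile has 18.8 kcal/mol, and that leaves 0.4 kcal/mol, inside the margin; without the 1.2 kcal/mol of the rule the gap is 1.6 kcal/mol.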